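In `CO[CH:4]=[C:3]=O.C[C:9](F)=[C:2]=O>>CO[C@@H:4]1[C:3](=O)[C@@:9](C)(F)[C:2]1=O`, the bonds that have to be made are C4-C2 and C3-C9, while C4-C3 and C9-C2 each drop to a single bond.

As drawn, from left to right, this step is a [2+2] cycloaddition of two ketenes to a cyclobutane-1,3-dione.

The left side holds two separate molecules. The first, `CO[CH:4]=[C:3]=O`, is methoxyketene, in which C3 is the carbonyl carbon and C4 is the carbon at the other end of its carbon-carbon double bond. In the second, `C[C:9](F)=[C:2]=O`, C2 is the carbonyl carbon and C9 stands at the other end of the double bond. The right side holds one molecule, `CO[C@H:4]1[C:2](=O)[C@:9](C)(F)[C:3]1=O`, built on a four-membered carbocycle. Each new bond joins the carbonyl carbon of one ketene to the substituted carbon of the other, which places C2 and C3 opposite each other in the ring, with C4 and C9 at the two remaining corners. The methoxy group and a hydrogen stand on C4, and the methyl group and the fluorine stand on C9. Both C4 and C9 are stereocentres in the product, each drawn with a defined configuration, whereas neither ketene as drawn has a stereocentre.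

A single level serves throughout, B3LYP-D3(BJ)/def2-SVP in the gas phase, for geometries and harmonic frequencies too; the class is one in which two molecules become one; a reaction energy here is the product side's energy less the reactant side's, taken between the separate, relaxed molecules of the two sides; free energies are for ideal gases at 298.15 K, each species at 1 atm. A correction of +16.4 kcal/mol leads from this step's reaction energy of -42.8 kcal/mol in electronic energy to -26.4 kcal/mol in free energy. The entropy term alone comes to +13.9 kcal/mol: the product is one molecule where two moved and turned freely, and that motion is now vibration; the rest of the correction, +2.5 kcal/mol, is zero-point energy and thermal enthalpy. Over 22,021 computed steps of every class in which two molecules become one (up to 28 non-hydrogen atoms), the corrections have their median at +18.1 kcal/mol; +16.1 kcal/mol to +19.7 kcal/mol holds four in five; for a step whose class is not counted, that gives: electronic reaction energy plus 18.1 kcal/mol, margin 2.0 kcal/mol. That margin comes from the classes counted, most of them cycloadditions, and does not hold for every class: many steps that join two molecules add only about 15 kcal/mol. The 52 steps counted for this class have their median correction at +16.6 kcal/mol, and four in five of the corrections lie between +15.8 kcal/mol and +17.3 kcal/mol; this step lies inside that range. The reaction energy in free energy of a further step of this class is estimated by its electronic reaction energy plus 16.6 kcal/mol, the margin being 0.8 kcal/mol, as far as that range reaches from the median; the two margins come from how far the corrections scatter; the error of the level itself is in neither. The coarser rule, worked on this step, gives -24.7 kcal/mol where the calculation has -26.4 kcal/mol: 1.7 kcal/mol apart, inside the coarser rule's margin of 2.0 kcal/mol. By the class's median, -42.8 kcal/mol plus 16.6 kcal/mol, the estimate for this step is -26.2 kcal/mol: a gap of 0.2 kcal/mol to the computed -26.4 kcal/mol, inside the class's margin of 0.8 kcal/mol; the nearer estimate is the class's.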